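`Cl[C:4]1=[CH:9]C[CH:3]=[CH:8]1.FC(F)[CH:5]=[O:7]>>FC(F)[C@@H:5]1[C@@H:3]2C[C@@H:9]([C:4](Cl)=[CH:8]2)[O:7]1`

`Cl[C:4]1=[CH:9]C[CH:3]=[CH:8]1.C1CC([CH:5]=[O:7])C1>>Cl[C:4]1=[CH:8][C@@H:3]2C[C@H:9]1[O:7][C@H:5]2C1CCC1`

One class holds both reactions shown: taken from left to right as drawn, either one is a hetero-Diels-Alder reaction of a diene with a heterodienophile.

One group separates the two reactions: C5 bears a difluoromethyl group in the difluoromethyl member and a cyclobutyl group in the cyclobutyl member. On the left-hand side of each reaction stand two molecules. One, the same in both members, is a chlorocyclopentadiene: a five-membered carbon ring with double bonds C3-C8 and C4-C9, chlorine on C4 and a methylene carbon between C3 and C9. The other is an aldehyde, whose carbonyl group is C5-O7. On the right-hand side stands one molecule, a bicyclic ether. In both members it has two bonds that the left-hand side lacks: C3-C5 and C9-O7 form. Three double bonds are gone: C3-C8, C4-C9 and C5-O7 each drop to a single bond, while C4-C8 rises to a double bond. O7 now links C5 and C9, and a six-membered ring runs through C3, C5, O7, C9, C4 and C8, bridged by the methylene carbon. The changed group sits directly on C5, an atom whose bonds change: on the carbonyl carbon of the aldehyde at left, and on the ring carbon bonded to C3 and O7 at right.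

Reaction energies are ranked with their signs, the more negative being the lower, and not ranked at 1.0 kcal/mol or less apart; the same structures, those optimised at B3LYP-D3(BJ)/def2-SVP, are used at both levels; a reaction energy is, for both members, the difference between the separate, relaxed molecules of the two sides, left-hand side subtracted from right-hand side; neither the kind of energy nor the medium changes: each number is an electronic reaction energy in the gas phase. The difluoromethyl member has a reaction energy of -11.1 kcal/mol at B3LYP/def2-SVP, the cyclobutyl member one of -2.1 kcal/mol, so that the difluoromethyl member lies 9.0 kcal/mol lower. The reaction energies at B3LYP-D3(BJ)/def2-SVP are -17.5 kcal/mol (the difluoromethyl member) and -9.7 kcal/mol (the cyclobutyl member): a difference of 7.8 kcal/mol, and the difluoromethyl member lies lower. On paper, the cyclobutyl member's reaction forwards and the difluoromethyl member's backwards add up to an exchange, whose energy is the cyclobutyl member's reaction energy less the difluoromethyl member's. As the level changes, the difluoromethyl member's reaction energy shifts by -6.4 kcal/mol, the cyclobutyl member's by -7.6 kcal/mol; the difference reads +9.0 kcal/mol at B3LYP/def2-SVP and +7.8 kcal/mol at B3LYP-D3(BJ)/def2-SVP and so changes by 1.2 kcal/mol. For 1,499 counted pairs from 1,358 reactions of the class, this change of level shifts a reaction energy by 6.8 kcal/mol and the difference within a pair by 0.4 kcal/mol, median sizes; in eight pairs out of ten the difference changes by at most 1.3 kcal/mol; ranking is possible at B3LYP/def2-SVP for 1,148 pairs: at B3LYP-D3(BJ)/def2-SVP the ranking comes out the same in 1,013, opposite in 6, too close to call in 129; this pair was itself counted for the class. On a further pair from this class, take the difference at B3LYP-D3(BJ)/def2-SVP to be its value at B3LYP/def2-SVP: within 1.3 kcal/mol of that value eight times out of ten; of the 1,148 ranked pairs the ranking survives in 1,013; for a single reaction energy the median shift is 6.8 kcal/mol: at least twice a difference's 0.4 kcal/mol; the counts compare one setting with the other and give no verdict on either level. In this pair the difference changes by 1.2 kcal/mol, within the rule's 1.3 kcal/mol; the ranking is the same both times: the difluoromethyl member lies lower at B3LYP/def2-SVP and at B3LYP-D3(BJ)/def2-SVP.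

How often such an estimate holds was counted on some computed cases of the class; for further cases it may hold less often.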